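A methyl group and an aryl ketone sit on the two ends of a ring double bond in `O=[N+]([O-])c1cccc([C:7]([C:6]2=[C:8]([CH3:5])CCC2)=[O:1])c1>>O=[N+]([O-])c1cccc(/[C:7](=[C:6]2\CCC[C:8]2=[CH2:5])[OH:1])c1`. As drawn, from left to right, this step is a [1,5] sigmatropic shift of hydrogen from a methyl group, cis to the carbonyl group, to the oxygen of an enone or enal, giving a dienol. The reactant is built on a five-membered carbon ring. C6 and C8 are the two ring carbons joined by the double bond, and the other three ring carbons are plain methylene groups. C8 bears the methyl carbon C5, which has three hydrogens, H5 among them. C6 bears the carbonyl carbon C7, and C7 is double-bonded to O1, an oxygen with no hydrogen on it. The remaining group on C7 is a benzene ring with a nitro group meta to C7. The nitro group holds the only formal charges in the molecule, plus on nitrogen and minus on one oxygen, and they cancel. From H5 the drawn chain runs through C5, C8, C6 and C7 to O1. The H5-C5 bond breaks and the H5-O1 bond forms. C5-C8 rises to a double bond, C8-C6 drops to a single bond, C6-C7 rises to a double bond, and C7-O1 drops to a single bond. The product `[CH2:5]=[C:8]1CCC/[C:6]1=[C:7](/[OH:1])c1cccc([N+](=O)[O-])c1` bears a hydroxyl group on C7 and a terminal methylene group at C5. Geometries from B3LYP-D3(BJ)/def2-SVP; on them electronic energies in the gas phase, barriers from the reactant at its lowest located minimum. Between M06-2X/def2-TZVP and ωB97M-V/def2-TZVP this step's barrier moves by +0.8 kcal/mol: from 31.1 kcal/mol to 31.9 kcal/mol. Computed alike, 225 steps of its class show a median move of +0.5 kcal/mol; eight of ten moves range from +0.2 kcal/mol to +0.8 kcal/mol: this step lies at the upper edge of that span. The barrier at ωB97M-V/def2-TZVP of a next step computed alike is estimated by its barrier at M06-2X/def2-TZVP with the class's median added, give or take 0.3 kcal/mol: it held in eight of ten or more of these steps. If nothing is added, this step's barrier at M06-2X/def2-TZVP is 0.8 kcal/mol off the one at ωB97M-V/def2-TZVP; the sum comes to 31.6 kcal/mol with the median, 0.3 kcal/mol away: within the allowance. This step is itself among the 225 steps counted.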